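Question: for the fragmentation `[H]/N=[CH:7]\[O:3][CH:5](C)N>>C[C:5](N)=[O:3].N=[CH2:7]`, how high is the barrier, and what does the transition state look like?

On seeing the structures, the forecaster thought of a hydrogen shift tied to a cleavage. As drawn, H5 leaves C5 and goes to C7: C5-H5 breaks, C7-H5 forms, C7-O3 breaks, and C5-O3 rises to a double bond. The reactant `[H]/N=[CH:7]\[O:3][CH:5](C)N` falls apart into `C[C:5](N)=[O:3]` and `[CH2:7]=N`, and the reacting atoms C5, O3, C7 and H5 close a ring of four atoms at the transition state.

The forecaster reasoned that a four-membered arrangement for a migrating hydrogen should cost much energy in itself. It reasoned further that the substituents would bring the cost down again. The amino group and O3 on C5 were expected to support the positive charge that would develop at C5 as H5 departs like a hydride. The forecaster argued that C7 should take up the hydrogen readily, and that the nitrogen beside it could receive the arriving electron density. The amide among the products was expected to be a strongly stabilised molecule. The forecaster weighed the two influences against each other and guessed a barrier from that balance.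

For the place of the saddle point the forecaster assumed an energy release that would pull it toward the reactant side. It thought that the stretching of C7-O3 needed ahead of carbonyl formation should push it the other way, and it concluded that the transition state would be central. The forecaster pictured H5 roughly midway between the two carbons, and it expected H5 to sit slightly closer to C5 than to C7.

Now the calculated geometry. At the start of the path the optimised structure has C5-H5 at 1.11 Å at the reactant end of the path. At the saddle point the new bond to hydrogen appears with C7-H5 at 1.28 Å at the transition state. The forecast of 1.42 Å for C7-H5 was 0.14 Å too long, which counts as a hit. The bond that H5 gives up stands with C5-H5 at 1.68 Å. On this distance, the forecast of 1.35 Å for C5-H5 was 0.33 Å too short. For the carbon-oxygen bond the optimised structures have C7-O3 at 1.35 Å at the reactant end of the path and C7-O3 at 1.60 Å at the transition state.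

How far have the bonds come? A word on terms: by bond order is meant the Wiberg bond order in the IAO basis, by charge the IAO charge, at B3LYP-D3(BJ)/def2-SVP. For the hydrogen, C7-H5 has covered 63% of the way to its product bond order at the transition state, and C5-H5 has covered 76% of the way to its product bond order. For the cleavage, C7-O3 has covered 41% of the way to its product bond order. The overall measure is that on average the three forming and breaking bonds stand at 60% of their change in bond order. Regarding the place of the saddle point, the blind forecast that the transition state would be central holds: the saddle point is central.

That leaves the energy. The convention is this: barriers are counted from the minimum at the reactant end of the path; unless something else is named they are given in electronic energy, in the gas phase, at M06-2X/def2-TZVP//B3LYP-D3(BJ)/def2-SVP. The climb from `[H]/N=C\OC(C)N` to the four-atom ring comes out as a 69.5 kcal/mol barrier in electronic energy above the minimum at the reactant end of the path at M06-2X/def2-TZVP//B3LYP-D3(BJ)/def2-SVP in the gas phase. The blind forecast of 38.0 kcal/mol for the barrier in electronic energy above the minimum at the reactant end of the path at M06-2X/def2-TZVP//B3LYP-D3(BJ)/def2-SVP in the gas phase was 31.5 kcal/mol too low.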